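`CN(C)C(=O)C1=[CH:5][C@@H:7]2[N:3]=[N:4][C@@:2]1(C)[N:10]=[N:8]2`

Which number do I quote as the barrier for this step?

Let us begin with the structure. C2 carries the methyl group and is bonded to N4, N10 and the ring carbon that bears the dimethylamide group. That ring carbon is double-bonded to C5, which carries a hydrogen and is joined to C7. C7 carries a hydrogen too and is bonded to N3 and N8. So C2 and C7 are two bridgeheads, linked by three bridges of two atoms each: the N3-N4 bridge, the N10-N8 bridge and the carbon bridge through C5.

The step as drawn is `CN(C)C(=O)C1=[CH:5][C@@H:7]2[N:3]=[N:4][C@@:2]1(C)[N:10]=[N:8]2>>CN(C)C(=O)c1[c:2](C)[n:4][n:3][cH:7][cH:5]1.[N:8]#[N:10]`.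

The step drawn here, read from left to right, is a retro-Diels-Alder loss of dinitrogen from the bicyclic adduct of an azine and an alkyne.

Two bonds break, C2-N10 and N8-C7, and N10 and N8 leave as a separate molecule. The other product is a six-membered ring that carries the methyl group and the dimethylamide group on neighbouring carbons.

Now your question can be put more exactly. How high is the saddle point between these two ends? Does the figure change with the kind of energy quoted? And from where is it counted? All the answers below belong to one and the same saddle point.

For what comes, energies are given in electronic energy at ωB97M-V/def2-TZVP//B3LYP-D3(BJ)/def2-SVP in the gas phase, unless something else is named, and a barrier is counted from the reactant at its lowest located minimum. Start with the bare electronic energy, where the calculation places a 2.2 kcal/mol barrier in electronic energy above the reactant at its lowest located minimum at ωB97M-V/def2-TZVP//B3LYP-D3(BJ)/def2-SVP in the gas phase.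

Zero-point energy is the vibrational energy that a molecule retains even in its lowest vibrational state. Including that term leaves a 1.4 kcal/mol barrier in electronic energy with zero-point energy above the reactant at its lowest located minimum at ωB97M-V/def2-TZVP//B3LYP-D3(BJ)/def2-SVP in the gas phase. Going from electronic energy to electronic energy with zero-point energy at B3LYP-D3(BJ)/def2-SVP in the gas phase moves the barrier, counted from the reactant at its lowest located minimum, by 0.8 kcal/mol, which counts as about the same.

Enthalpy comes next, with a 1.3 kcal/mol barrier in enthalpy above the reactant at its lowest located minimum at ωB97M-V/def2-TZVP//B3LYP-D3(BJ)/def2-SVP in the gas phase. Free energy then brings a 1.5 kcal/mol barrier in free energy (harmonic, 1 atm) above the reactant at its lowest located minimum at ωB97M-V/def2-TZVP//B3LYP-D3(BJ)/def2-SVP in the gas phase. Going from electronic energy to free energy (harmonic, 1 atm) at B3LYP-D3(BJ)/def2-SVP in the gas phase moves the barrier, counted from the reactant at its lowest located minimum, by 0.7 kcal/mol, which counts as about the same.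

The low modes are a further choice, and treating them after Grimme brings a 1.4 kcal/mol barrier in free energy (low modes after Grimme, 1 atm) above the reactant at its lowest located minimum at ωB97M-V/def2-TZVP//B3LYP-D3(BJ)/def2-SVP in the gas phase. The standard state is the final choice on this ladder. With the harmonic treatment, the change of standard state yields a 1.5 kcal/mol barrier in free energy (harmonic, 1 M) above the reactant at its lowest located minimum at ωB97M-V/def2-TZVP//B3LYP-D3(BJ)/def2-SVP in the gas phase. With the Grimme treatment, it yields a 1.4 kcal/mol barrier in free energy (low modes after Grimme, 1 M) above the reactant at its lowest located minimum at ωB97M-V/def2-TZVP//B3LYP-D3(BJ)/def2-SVP in the gas phase.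

That leaves the starting point. There is one reactant molecule here, so there is no pair of partners to count from. The path has a minimum at its reactant end, though, and that is a starting point of its own. Counted from there, the calculation has a 2.2 kcal/mol barrier in electronic energy above the minimum at the reactant end of the path at ωB97M-V/def2-TZVP//B3LYP-D3(BJ)/def2-SVP in the gas phase.

Where does the step lead?

The step has a reaction energy of -61.5 kcal/mol in electronic energy between the minima at the two ends of the path at B3LYP-D3(BJ)/def2-SVP in the gas phase.

The step has a reaction energy of -62.9 kcal/mol in electronic energy between the minima at the two ends of the path at ωB97M-V/def2-TZVP//B3LYP-D3(BJ)/def2-SVP in the gas phase.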